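I write the step down: `C[C@@H:2]1[CH:4]=[C:9](c2ccc(F)cc2)[CH2:5][N:3]=[N:6]1>>C/[CH:2]=[CH:4]/[C:9](c1ccc(F)cc1)=[CH2:5].[N:3]#[N:6]`. Two ring bonds have to break, C2-N6 and C5-N3. No new bond between separate atoms is needed. The rest is a change of order. C2-C4 rises to a double bond, C9-C5 rises to a double bond, and C4-C9 drops to a single bond. N3-N6 ends as the triple bond of dinitrogen. The reactant is a six-membered ring with two adjacent nitrogens. C2 carries the methyl group and C9 carries the fluorophenyl group.

As drawn, from left to right, this step is a retro-Diels-Alder loss of dinitrogen from a 3,6-dihydropyridazine to a diene.

Now I ask what "the barrier" of this one saddle point is. Which kind of energy do I quote? How far does the number move from one kind to the next? And how far does it move from one level to another, on the same geometries? I need a convention before I can answer any of this. For what comes, the level is ωB97M-V/def2-TZVP//B3LYP-D3(BJ)/def2-SVP in the gas phase and the energies are given in electronic energy, unless something else is named; a barrier is counted from the reactant at its lowest located minimum.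

I begin with the bare electronic energy, and the calculation puts the saddle point at a barrier in electronic energy above the reactant at its lowest located minimum at ωB97M-V/def2-TZVP//B3LYP-D3(BJ)/def2-SVP in the gas phase that comes to 12.5 kcal/mol.

I take the kinds one at a time. With zero-point energy included, I have a barrier in electronic energy with zero-point energy above the reactant at its lowest located minimum at ωB97M-V/def2-TZVP//B3LYP-D3(BJ)/def2-SVP in the gas phase that comes to 10.7 kcal/mol.

Enthalpy comes next, and I write down a barrier in enthalpy above the reactant at its lowest located minimum at ωB97M-V/def2-TZVP//B3LYP-D3(BJ)/def2-SVP in the gas phase that comes to 10.9 kcal/mol.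

What enters the rate in transition state theory is the work of carrying the molecule up to the saddle point, with its thermal motions counted. I start with the harmonic treatment and note a barrier in free energy (harmonic, 1 atm) above the reactant at its lowest located minimum at ωB97M-V/def2-TZVP//B3LYP-D3(BJ)/def2-SVP in the gas phase that comes to 10.4 kcal/mol.

Treating the low modes after Grimme, I find a barrier in free energy (low modes after Grimme, 1 atm) above the reactant at its lowest located minimum at ωB97M-V/def2-TZVP//B3LYP-D3(BJ)/def2-SVP in the gas phase that comes to 10.4 kcal/mol.

Now the standard state. For the harmonic case I record a barrier in free energy (harmonic, 1 M) above the reactant at its lowest located minimum at ωB97M-V/def2-TZVP//B3LYP-D3(BJ)/def2-SVP in the gas phase that comes to 10.4 kcal/mol.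

For the Grimme case I record a barrier in free energy (low modes after Grimme, 1 M) above the reactant at its lowest located minimum at ωB97M-V/def2-TZVP//B3LYP-D3(BJ)/def2-SVP in the gas phase that comes to 10.4 kcal/mol.

Next I keep the geometries and change the level. Keeping the structures of the saddle point and of the minima on both sides as B3LYP-D3(BJ)/def2-SVP gave them, the barrier in electronic energy above the reactant at its lowest located minimum in the gas phase is 9.1 kcal/mol at B3LYP-D3(BJ)/def2-SVP, 8.3 kcal/mol at B3LYP-D3(BJ)/6-31G(d), 7.5 kcal/mol at B3LYP-D3(BJ)/def2-TZVP, 11.9 kcal/mol at M06-2X/6-31G(d) and 12.5 kcal/mol at ωB97M-V/def2-TZVP.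

I hold each level against the one that made the geometries. To begin, set against B3LYP-D3(BJ)/def2-SVP, B3LYP-D3(BJ)/6-31G(d)//B3LYP-D3(BJ)/def2-SVP moves the barrier, counted from the reactant at its lowest located minimum, by 0.8 kcal/mol, which counts as about the same, both in electronic energy in the gas phase. Next, set against B3LYP-D3(BJ)/def2-SVP, B3LYP-D3(BJ)/def2-TZVP//B3LYP-D3(BJ)/def2-SVP lowers the barrier, counted from the reactant at its lowest located minimum, by 1.6 kcal/mol, both in electronic energy in the gas phase. Then, set against B3LYP-D3(BJ)/def2-SVP, M06-2X/6-31G(d)//B3LYP-D3(BJ)/def2-SVP raises the barrier, counted from the reactant at its lowest located minimum, by 2.7 kcal/mol, both in electronic energy in the gas phase.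

That leaves the end of the path, the diene and dinitrogen.

The step has a -31.2 kcal/mol reaction energy in electronic energy between the minima at the two ends of the path at B3LYP-D3(BJ)/def2-SVP in the gas phase.

The step shows a -35.6 kcal/mol reaction energy in electronic energy between the minima at the two ends of the path at ωB97M-V/def2-TZVP//B3LYP-D3(BJ)/def2-SVP in the gas phase.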